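`C=C/[CH:5]=[N+:8](/C)[O-:9].c1coc(C[C:6]#[CH:4])n1>>C=C[C@@H:5]1[N:8](C)[O:9][CH:4]=[C:6]1Cc1ncco1`

`C/[CH:5]=[N+:8](/C)[O-:9].c1coc(C[C:6]#[CH:4])n1>>C[C@H:5]1[N:8](C)[O:9][CH:4]=[C:6]1Cc1ncco1`

As drawn, from left to right, either reaction is a 1,3-dipolar cycloaddition of a nitrone to an alkyne.

The one change between the two structures is the group on the nitrone carbon C5: a vinyl group in the vinyl member, a methyl group in the methyl member. In each nitrone, C5 is doubly bonded to N8, which carries a positive formal charge and a methyl group of its own, and N8 is singly bonded to O9, which carries a negative formal charge. The alkyne is the same in both reactions. Its terminal carbon C4 is triply bonded to C6, and C6 is joined through a methylene link to the carbon between oxygen and nitrogen of an oxazole ring. In both reactions two bonds form, C5-C6 and O9-C4, and no bond breaks. C5-N8 drops to a single bond, and C6-C4 goes from a triple bond to a double bond. The new bond C5-C6 thus stands on the very atom that holds the changed group. Each product is a neutral ring of five atoms, running C5, N8, O9, C4, C6, with its double bond between C4 and C6. The oxazole-bearing methylene stays on C6, and the vinyl group keeps its own double bond.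

A barrier means, for both members, the height above the separated molecules; electronic energy and the gas phase hold for every barrier here; at 1.0 kcal/mol or less a gap counts as too close to call; each structure is the one optimised at B3LYP-D3(BJ)/def2-SVP, whatever the level of its energy.

At B3LYP-D3(BJ)/def2-SVP the barrier is 7.7 kcal/mol for the vinyl member and 7.7 kcal/mol for the methyl member, alike to the tenth and so too close to call.

The vinyl member's barrier stands at 12.3 kcal/mol and the methyl member's at 13.4 kcal/mol at ωB97M-V/def2-TZVP; between the two lies a gap of 1.1 kcal/mol, the vinyl member being the lower.

The change from B3LYP-D3(BJ)/def2-SVP to ωB97M-V/def2-TZVP moves the vinyl member's barrier by +4.6 kcal/mol and the methyl member's by +5.7 kcal/mol; with its sign, as the methyl member's barrier less the vinyl member's, the gap reads 0.0 kcal/mol and then +1.1 kcal/mol: a move of 1.1 kcal/mol.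

For the 258 pairs counted in this class, which 264 reactions make up, a barrier's move has a median size of 4.9 kcal/mol, a gap's move one of 0.5 kcal/mol, and eight of ten gaps move by no more than 1.0 kcal/mol; where the gap is called at B3LYP-D3(BJ)/def2-SVP, in 180 pairs, the order holds at ωB97M-V/def2-TZVP in 148, turns in 1 and is too close to call in 31; this pair is one of those counted.

Should a further pair of this class come up, take the gap at B3LYP-D3(BJ)/def2-SVP as the estimate of the gap at ωB97M-V/def2-TZVP, usually to within 1.0 kcal/mol; a barrier by itself moves by 4.9 kcal/mol in the median, at least twice as far as a gap (0.5 kcal/mol); these numbers leave aside how near either level comes to the truth.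

This pair's gap moves by 1.1 kcal/mol, beyond the 1.0 kcal/mol that eight of ten keep; the order of the two is too close to call at B3LYP-D3(BJ)/def2-SVP and called at ωB97M-V/def2-TZVP, with the vinyl member the lower.

How often such an estimate holds was counted on some computed cases of the class; for further cases it may hold less often.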